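Notes for later. Start at the reactant end of the path, where every bond stands as drawn on the left, in the carbonyl oxide `COCC1CC[C:3](=[O+:9][O-:4])[CH2:8]C1`. The ring has six members. C3 is a ring carbon with a double bond to O9, which carries the formal plus charge, and O9 is bonded on to O4, which carries the formal minus charge. A methoxymethyl group is attached to the ring carbon three bonds away from C3. Next to C3 in the ring stands C8, a methylene carbon, and one of its two hydrogens is H8, the atom to follow here.

The whole step as drawn is `COCC1CC[C:3](=[O+:9][O-:4])[CH2:8]C1>>COC[C@H]1CC[C:3]([O:9][OH:4])=[CH:8]C1`. The step drawn here, read from left to right, is a 1,4-shift of a hydrogen from the syn alkyl group of a carbonyl oxide to its end oxygen.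

Reading across the arrow, H8 has to get from C8 to O4, and between those two atoms in the chain stand C3 and O9. H8-C8 breaks and H8-O4 forms. C8 is left with one hydrogen, so C8-C3 rises to a double bond, and C3-O9 drops to a single bond. The right-hand side, `COC[C@@H]1C[CH:8]=[C:3]([O:9][OH:4])CC1`, has no formal charges, its ring still has six members, and C3 now carries a hydroperoxide group.

Those are the structures. Now for the conventions behind the energies: energies are given in electronic energy at B3LYP-D3(BJ)/def2-SVP in the gas phase and a barrier is counted from the minimum at the reactant end of the path, unless something else is named. Also, the bond orders are of Wiberg's kind, in the IAO basis. The path runs in one stage.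

Where does the transition state lie? The transition state is reached at 41% of the stretch of the path in which the bonds change. How high does it stand above `COCC1CCC(=[O+][O-])CC1`? The calculation gives a barrier of 15.1 kcal/mol at B3LYP-D3(BJ)/def2-SVP in the gas phase, in electronic energy, above the minimum at the reactant end of the path. Right beside it stands a barrier of 14.8 kcal/mol at ωB97M-V/def2-TZVP//B3LYP-D3(BJ)/def2-SVP in the gas phase, in electronic energy, above the minimum at the reactant end of the path. Is the transition state early, central or late? Early or late is judged here by the bond orders: on average the two forming and breaking bonds have come 42% of their way at the transition state (early under 40%, late over 60%), which makes it central; the place on the way, in per cent of the stretch, is a second measure.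

The atom to watch along the path is H8, held between C8 and O4. In the calculation, 49% of the way along the stretch of the path in which the bonds change, the electronic energy at B3LYP-D3(BJ)/def2-SVP in the gas phase lies 12.3 kcal/mol above the minimum at the reactant end of the path; H8-O4 measures 1.25 Å (bond order 0.51), H8-C8 measures 1.45 Å (0.35).

Then H8-O4 and H8-C8 once more. Along the same path, 96% of the way along that stretch, the energy lies at -10.7 kcal/mol; H8-O4 measures 0.98 Å (bond order 0.80), H8-C8 measures 2.01 Å (0.05).

At 96% of that stretch the path is not yet at its end: the energy there lies 7.5 kcal/mol above the minimum at the product end of the path. The step has a reaction energy of -18.2 kcal/mol at B3LYP-D3(BJ)/def2-SVP in the gas phase, in electronic energy, between the minima at the two ends of the path.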